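On seeing the two structures, the forecaster thought the alkene should be strongly polarized. The step as drawn is `CC[N+:2](=[CH2:4])[O-:3].CN(C)/[CH:9]=[CH:5]/C#N>>CC[N:2]1[CH2:4][C@H:5](C#N)[C@@H:9](N(C)C)[O:3]1`.

As drawn, from left to right, this step is a 1,3-dipolar cycloaddition of a nitrone to an alkene.

Partner A is `[CH2:4]=[N+:2]([O-:3])CC`, which bears N2, O3 and C4, and partner B is `CN(C)/[CH:9]=[CH:5]/C#N`, which bears C5 and C9. On partner A, N2 carries a formal plus charge and an ethyl group, O3 carries a formal minus charge, and C4 is the methylene end, double-bonded to N2. On partner B, C9 bears the dimethylamino group and C5 bears the cyano group. The drawn product holds a five-membered ring of N2, C4, C5, C9 and O3, closed by two new bonds, C4-C5 and O3-C9. In that ring C4-N2 drops to a single bond, and C5-C9 drops to a single bond as well.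

The forecaster reasoned that the amine nitrogen would push electron density through the double bond onto C5. It reasoned that C5 would then be the nucleophilic end, and that C9 could bear positive charge next to the amine nitrogen. The forecaster judged the nitrone to be electrophilic at C4 and nucleophilic at O3. The natural pairing should then be C4 with C5 and O3 with C9. The forecaster expected the carbon-carbon bond to be well formed at the transition state, and it expected the carbon-oxygen bond to be still long. The forecaster argued that the amine and the cyano group would both stabilize the separated charge. It also thought that the unsubstituted nitrone carbon would lower the barrier. The forecaster concluded that one bond largely formed and the other barely begun would make a central transition state.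

Now the optimised structure, on the exo path. The path runs in one stage, and the saddle point carries a single imaginary frequency of 387i cm-1. On the carbon side of the ring the calculation has C4-C5 at 2.09 Å at the transition state.

The forecast of 2.05 Å for C4-C5 was 0.04 Å too short, which counts as a hit.

On the oxygen side the optimised structure has O3-C9 at 2.12 Å.

The forecast of 2.65 Å for O3-C9 was 0.53 Å too long.

The finished ring has C4-C5 at 1.54 Å at the product end of the path and O3-C9 at 1.46 Å.

Lengths are one yardstick, and bonding is another. Bond orders are Wiberg bond orders in the IAO basis and charges are IAO charges, at B3LYP-D3(BJ)/def2-SVP. The saddle point shows a bond order of 0.45 for C4-C5 at the transition state and a bond order of 0.33 for O3-C9. Inside the partners the same structure shows a bond order of 1.35 for C4-N2, a bond order of 1.26 for C5-C9 and a bond order of 1.14 for N2-O3. C4-C5 has covered 47% of the way to its product bond order, and O3-C9 has covered 36% of the way to its product bond order. Of the stretching of the two forming bonds in the imaginary mode, C4-C5 makes up 66%. The two forming bonds have made 42% of their change in bond order on average at the transition state.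

The blind forecast that the transition state would be central holds: the transition state is central.

The charges on the four ring atoms that meet can be followed along the path too. At the methylene end the calculation starts from a charge of -0.25 e on C4 at the reactant end of the path and arrives at a charge of -0.15 e on C4 at the transition state. The carbon bearing the cyano group starts from a charge of -0.33 e on C5 at the reactant end of the path and arrives at a charge of -0.26 e on C5 at the transition state. The oxygen starts from a charge of -0.54 e on O3 at the reactant end of the path and arrives at a charge of -0.50 e on O3 at the transition state. The carbon bearing the amine starts from a charge of 0.01 e on C9 at the reactant end of the path and arrives at a charge of 0.05 e on C9 at the transition state.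

That leaves the energy. The setting, unless another is named: electronic energy, ωB97M-V/def2-TZVP//B3LYP-D3(BJ)/def2-SVP, the gas phase, with a barrier measured from the complex of the two partners. The whole step comes with a -14.9 kcal/mol reaction energy at ωB97M-V/def2-TZVP//B3LYP-D3(BJ)/def2-SVP in the gas phase, in electronic energy, between the minima at the two ends of the path. Getting the two molecules into shape has a price, and the calculation puts it at 20.5 kcal/mol of electronic energy to distort partner A into its transition-state shape at B3LYP-D3(BJ)/def2-SVP in the gas phase. The other molecule calls for 13.9 kcal/mol of electronic energy to distort partner B into its transition-state shape at B3LYP-D3(BJ)/def2-SVP in the gas phase. Once both are bent, they meet with an electronic interaction energy of -25.0 kcal/mol between the two distorted partners at the transition state at B3LYP-D3(BJ)/def2-SVP in the gas phase. The 20.5 kcal/mol of electronic energy to distort partner A, the 13.9 kcal/mol of electronic energy to distort partner B and the electronic interaction energy of -25.0 kcal/mol between them add up to the barrier of 9.4 kcal/mol in electronic energy above the separated molecules at B3LYP-D3(BJ)/def2-SVP in the gas phase. Counted from the complex, the climb comes out as a barrier of 24.1 kcal/mol at ωB97M-V/def2-TZVP//B3LYP-D3(BJ)/def2-SVP in the gas phase, in electronic energy, above the complex of the two partners.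

The blind forecast of 13.0 kcal/mol for the barrier in electronic energy above the complex of the two partners at ωB97M-V/def2-TZVP//B3LYP-D3(BJ)/def2-SVP in the gas phase was 11.1 kcal/mol too low.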